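`[CH:1]#[N+:6][CH2-:2].CO/[CH:5]=[CH:4]/[N+](=O)[O-]>>CO[C@@H:5]1[CH:1]=[N:6][CH2:2][C@H:4]1[N+](=O)[O-]` and `[CH:1]#[N+:6][CH2-:2].CC/[CH:5]=[CH:4]/[N+](=O)[O-]>>CC[C@H:5]1[CH:1]=[N:6][CH2:2][C@@H:4]1[N+](=O)[O-]`.

The two reactions shown share their class: either one, taken from left to right as drawn, is a 1,3-dipolar cycloaddition of a nitrile ylide to an alkene.

Both the methoxy member and the ethyl member start from the same nitrile ylide, whose chain runs from C1 through N6 to C2. In both, the second molecule on the left-hand side is an alkene with C5 doubly bonded to C4 and a nitro group on C4. The right-hand side of each member is one molecule, a five-membered ring with one nitrogen atom in it. In both members, C1-C5 forms and C2-C4 forms, and these are the two bonds that the left-hand side lacks. C5-C4 drops to a single bond. The carbon-nitrogen triple bond of the ylide stands as a carbon-nitrogen double bond in the ring, and the formal charges of the ylide are absent there. No pair of bonded atoms on the left-hand side is parted on the right. The one group that is changed sits on C5, an atom whose bonds change: the methoxy member has a methoxy group there, joined through its oxygen atom, and the ethyl member has an ethyl group, joined through its methylene carbon. The group stands on that atom on both sides of each reaction.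

The same structures, optimised at B3LYP-D3(BJ)/def2-SVP, are used for both kinds of energy, and the harmonic frequencies come from that level; either member's reaction energy is a difference between the separate, relaxed molecules of the two sides: right-hand side less left-hand side; lower means further towards the negative; at 1.0 kcal/mol or less apart, two reaction energies are too close to call; neither the level nor the medium changes: each number is a reaction energy at B3LYP-D3(BJ)/def2-SVP in the gas phase; a molecule's zero-point-corrected energy takes in, beside the electronic energy, the energy that its harmonic vibrations keep at absolute zero.

The methoxy member has a reaction energy of -63.7 kcal/mol in electronic energy, the ethyl member one of -70.3 kcal/mol, so that the ethyl member lies 6.6 kcal/mol lower.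

The reaction energies in the zero-point-corrected energy are -58.0 kcal/mol (the methoxy member) and -63.8 kcal/mol (the ethyl member); the difference comes to 5.8 kcal/mol, and the lower value belongs to the ethyl member.

The difference, the ethyl member's reaction energy less the methoxy member's, is itself a reaction energy: that of a formal exchange, the ethyl member's reaction run forwards and the methoxy member's run backwards.

From electronic energy to the zero-point-corrected energy, +5.7 kcal/mol is the shift of the methoxy member's reaction energy and +6.5 kcal/mol that of the ethyl member's; with its sign, the difference is -6.6 kcal/mol before and -5.8 kcal/mol after the change, 0.8 kcal/mol apart.

For 149 pairs from 176 reactions of the class, signs aside, the median is 6.2 kcal/mol for a reaction energy's shift and 0.2 kcal/mol for a difference's change, and 0.5 kcal/mol bounds the change in eight pairs out of ten; of 115 pairs with a lower member in electronic energy, that member is still the lower in the zero-point-corrected energy in 112, the other one in none, and the call is too close in 3; this pair was itself counted.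

Given a further pair from this class, estimate the difference in the zero-point-corrected energy by the one in electronic energy; eight times out of ten the two lie within 0.5 kcal/mol; in 112 of the 115 ranked pairs the lower member stays the same; the 0.2 kcal/mol of a difference compares with 6.2 kcal/mol for a reaction energy on its own: at least double; what is measured is the change of the kind of energy, not the error of the harmonic treatment.

In this pair the difference changes by 0.8 kcal/mol, outside the rule's 0.5 kcal/mol; the ranking is the same both times: the ethyl member lies lower in electronic energy and in the zero-point-corrected energy.

How often such an estimate holds was counted on some computed cases of the class; for further cases it may hold less often.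

On the same geometries the more reliable ωB97M-V/def2-TZVP gives electronic reaction energies of -71.5 kcal/mol for the methoxy member and -76.6 kcal/mol for the ethyl member.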